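`C[N-:7][N+:3]#[C:4]c1cccc(C#N)c1.C1C[C:8](=[O:6])C1`

The ring of atoms in which the bonds change at the saddle point has five members, N7, N3, C4, O6 and C8, and all five stand in `C[N-:7][N+:3]#[C:4]c1cccc(C#N)c1.C1C[C:8](=[O:6])C1>>C[N:7]1[N:3]=[C:4](c2cccc(C#N)c2)[O:6][C:8]12CCC2`. The step drawn here, read from left to right, is a 1,3-dipolar cycloaddition of a nitrile imine to a carbonyl group. On the left, N7 carries a methyl group and a negative formal charge, N3 carries a positive one, and C4, triply bonded to N3, carries a benzene ring with a cyano group on it. In the other partner, C8 belongs to a four-membered carbon ring and is doubly bonded to O6. Two bonds form, C4-O6 and N7-C8. O6-C8 drops to a single bond, and C4-N3, triple on the left, is drawn double on the right.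

How high is the barrier to this ring closure, and how far does its number differ from level to level? The saddle point and the minima on both sides were optimised at B3LYP-D3(BJ)/def2-SVP, and every other level named below is a single point on those geometries. For the energies, the level is B3LYP-D3(BJ)/def2-SVP in the gas phase, the energies are given in electronic energy and a barrier is counted from the complex of the two partners, unless something else is named. The calculation finds a barrier that comes to 12.7 kcal/mol above the complex of the two partners, in electronic energy at B3LYP-D3(BJ)/def2-SVP in the gas phase. For the two ends of the path it has a -41.9 kcal/mol reaction energy between the minima at the two ends of the path, in electronic energy at B3LYP-D3(BJ)/def2-SVP in the gas phase. Which of the levels is right stays an open question here, and this discussion covers this one saddle point alone.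

What remains once the dispersion term is left out of the energy? The single point carries a barrier that comes to 13.1 kcal/mol above the complex of the two partners, in electronic energy at B3LYP/def2-SVP//B3LYP-D3(BJ)/def2-SVP in the gas phase. Beside it stands a -41.4 kcal/mol reaction energy between the minima at the two ends of the path, in electronic energy at B3LYP/def2-SVP//B3LYP-D3(BJ)/def2-SVP in the gas phase. At B3LYP-D3(BJ)/def2-SVP, in electronic energy, the D3(BJ) dispersion term moves the barrier, counted from the complex of the two partners, by 0.4 kcal/mol: the two values count as about the same.

The next two levels share one functional and differ in basis set. The first of the pair yields a barrier that comes to 14.3 kcal/mol above the complex of the two partners, in electronic energy at M06-2X/6-311+G(d,p)//B3LYP-D3(BJ)/def2-SVP in the gas phase, and the ends of the path stand apart by a -48.1 kcal/mol reaction energy between the minima at the two ends of the path, in electronic energy at M06-2X/6-311+G(d,p)//B3LYP-D3(BJ)/def2-SVP in the gas phase. In electronic energy in the gas phase, the change from B3LYP-D3(BJ)/def2-SVP to M06-2X/6-311+G(d,p)//B3LYP-D3(BJ)/def2-SVP raises the barrier, counted from the complex of the two partners, by 1.6 kcal/mol. The second of the pair yields a barrier that comes to 14.5 kcal/mol above the complex of the two partners, in electronic energy at M06-2X/def2-TZVP//B3LYP-D3(BJ)/def2-SVP in the gas phase. Its counterpart for the ends of the path is a -48.0 kcal/mol reaction energy between the minima at the two ends of the path, in electronic energy at M06-2X/def2-TZVP//B3LYP-D3(BJ)/def2-SVP in the gas phase. In electronic energy in the gas phase, the change from B3LYP-D3(BJ)/def2-SVP to M06-2X/def2-TZVP//B3LYP-D3(BJ)/def2-SVP raises the barrier, counted from the complex of the two partners, by 1.8 kcal/mol.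

What of a further functional, again with two basis sets? One single point carries a barrier that comes to 14.8 kcal/mol above the complex of the two partners, in electronic energy at ωB97X-D/def2-SVP//B3LYP-D3(BJ)/def2-SVP in the gas phase. With it comes a -50.2 kcal/mol reaction energy between the minima at the two ends of the path, in electronic energy at ωB97X-D/def2-SVP//B3LYP-D3(BJ)/def2-SVP in the gas phase. In electronic energy in the gas phase, the change from B3LYP-D3(BJ)/def2-SVP to ωB97X-D/def2-SVP//B3LYP-D3(BJ)/def2-SVP raises the barrier, counted from the complex of the two partners, by 2.1 kcal/mol. The remaining single point carries a barrier that comes to 15.0 kcal/mol above the complex of the two partners, in electronic energy at ωB97X-D/6-311+G(d,p)//B3LYP-D3(BJ)/def2-SVP in the gas phase. With it comes a -46.3 kcal/mol reaction energy between the minima at the two ends of the path, in electronic energy at ωB97X-D/6-311+G(d,p)//B3LYP-D3(BJ)/def2-SVP in the gas phase. In electronic energy in the gas phase, the change from B3LYP-D3(BJ)/def2-SVP to ωB97X-D/6-311+G(d,p)//B3LYP-D3(BJ)/def2-SVP raises the barrier, counted from the complex of the two partners, by 2.3 kcal/mol.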